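`C[C:5]1=[N:9][C:1](C)(C)[C:6](C)=[CH:4]1`

The forecaster thought at once of a dipolar cycloaddition taken backwards. It pictured the ring giving a three-atom dipole made of C5, N9 and C1, and it pictured C6 and C4 going off as an alkyne.

What do the drawn structures themselves say? The reactant is `C[C:5]1=[N:9][C:1](C)(C)[C:6](C)=[CH:4]1`, a five-membered ring. The products are `C[C-:5]=[N+:9]=[C:1](C)C` and `C[C:6]#[CH:4]`. C5-C4 breaks and C1-C6 breaks. The drawing also shows that C6-C4 rises to a triple bond and that C1-N9 rises to a double bond. At the saddle point the reacting atoms form a ring of five atoms.

How high would the barrier be? The forecaster reasoned from the opposite direction. It thought that joining the two fragments should release a great deal of energy, because the dipole should be a high-energy species and the ring should hold two strong single bonds and a conjugated pair of double bonds. It expected the barrier for that joining to be small. The forecaster reasoned that the climb out of the ring would be the energy of cleavage with this small barrier put on top.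

Where would the transition state lie? The forecaster argued that so costly a cleavage should give a late one, with both breaking bonds expected to be strongly stretched.

Would the two bonds be stretched alike? The forecaster thought that they would differ. It reasoned that C1 with its two methyl groups would face the methyl-bearing C6, so that C1-C6 should be the longer contact. It pictured C5 as the more nucleophilic end of the dipole, and it expected C5-C4 to stay shorter because C4 should be the open end of the alkyne.

The saddle point and the energies are the RGD1 data set's: electronic energies at B3LYP-D3/TZVP in the gas phase, each side as the set optimised it, each molecule on its own. The set assigned the saddle point to this reaction with a trained classifier and reports no path followed from it at a DFT level. Bond orders (Wiberg, IAO basis) and IAO charges are ours, at B3LYP-D3(BJ)/def2-SVP on the set's geometries.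

What are the distances at the saddle point? The optimised structure has C5-C4 measuring 2.38 Å at the transition state. On this contact, the forecast of 2.30 Å for C5-C4 is 0.08 Å shorter than the calculated value and counts as a hit. The other breaking bond appears with C1-C6 measuring 2.59 Å. The forecast of 2.65 Å for C1-C6 is 0.06 Å longer than the calculated value and counts as a hit.

What remains of the bonding there? The bond orders show a C5-C4 bond order of 0.24 and a C1-C6 bond order of 0.18. The alkyne fragment has a C6-C4 bond order of 2.62, and the dipole fragment has a C1-N9 bond order of 1.42.

How far has each breaking bond come? As shares of the whole change: C5-C4 has made 78% of its change in bond order, and C1-C6 has made 81% of its change in bond order. Set side by side, C1-C6 and C5-C4 are about equally far along at the transition state. For the pair, the two breaking bonds have made 79% of their change in bond order on average at the transition state. As to the position of the saddle point, the blind forecast that the transition state would be late holds: this is a late transition state.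

How do the energies come out? For the cleavage the calculation gives a reaction energy of 83.8 kcal/mol. The way back has a reverse barrier of 9.3 kcal/mol above the separate products. The ring itself faces a barrier of 93.1 kcal/mol above the reactant. Regarding that height, the blind forecast of 72.0 kcal/mol for the barrier lies 21.1 kcal/mol under the calculated value.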